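Look at the reactant `C/C(N)=N\NC=O` with me, and at its labels in `C/[C:1](N)=[N:9]\[NH:8][CH:5]=O`. What sits around the reacting atoms? C1 carries a methyl group and an amino group and is drawn with a double bond to N9. N9 is joined to N8, which bears one hydrogen and the formyl carbon C5. Now the product, `C[C@:1]1(N)[N:9]([CH:5]=O)[NH:8]1`. A ring of three atoms has appeared, made of C1, N9 and N8, and the formyl group now stands on N9. So you can list the changes yourself. N8-C1 forms. C5-N9 forms. N8-C5 breaks. C1-N9 drops to a single bond. The reacting atoms C1, N9, N8 and C5 form a ring of four atoms at the transition state.

What would you expect from the drawing alone? A forecaster who saw only the structures tried this. The forecaster reasoned that the lone pair on N8 is shared with the formyl carbonyl and should attack poorly. It reasoned that the amino and methyl groups feed electron density into C1, so that C1 should be reluctant to accept the attack. The forecaster thought that the closure of N8 onto C1 would push the pi electrons onto N9, and that N9 would only then reach for C5. From this it expected the ring closure to come first and the transfer of the formyl group to come as a second phase. The forecaster judged the product to be costly in energy, and it expected a transition state late on the path. The forecaster concluded that the barrier should be very high.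

Now walk the path from the reactant end. Two conventions before any number. On the energies: unless something else is named, an energy here is an electronic energy at B3LYP-D3(BJ)/def2-SVP in the gas phase, and a barrier is counted from the minimum at the reactant end of the path. On the bonds: the charges are IAO charges and the bond orders are of Wiberg's kind, in the IAO basis.

Where do the three bonds around N8 and C5 stand at a point near the start of the stretch? In the calculation, at 25% of the stretch of the path in which the bonds change the electronic energy at B3LYP-D3(BJ)/def2-SVP in the gas phase is 61.3 kcal/mol above the minimum at the reactant end of the path, with N8-C1 at 1.78 Å (bond order 0.41), C5-N9 at 2.26 Å (0.10), N8-C5 at 1.41 Å (1.00). Keep your eye on the formyl carbon as you go on, and ask where the top of the path lies. The answer is that the transition state comes at 61% of the stretch of the path in which the bonds change. As to its position, the blind forecast that the transition state would be late does not hold: judged by how far the bond changes have come, the transition state is central.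

How high is that top? The path's own summit corresponds to a 71.4 kcal/mol barrier in electronic energy above the minimum at the reactant end of the path at B3LYP-D3(BJ)/def2-SVP in the gas phase. A second level on the same geometries gives a 64.6 kcal/mol barrier in electronic energy above the minimum at the reactant end of the path at ωB97M-V/def2-TZVP//B3LYP-D3(BJ)/def2-SVP in the gas phase. The blind forecast of 70.0 kcal/mol for the barrier in electronic energy above the minimum at the reactant end of the path at B3LYP-D3(BJ)/def2-SVP in the gas phase came out 1.4 kcal/mol too low, which counts as a hit.

Do the bonds change one after the other? For the ring-closing bond, N8-C1 is half changed at 28% of the stretch of the path in which the bonds change. For the new bond to the formyl carbon, C5-N9 is half changed at 63% of that stretch. Regarding the sequence, the blind forecast that N8-C1 would change before C5-N9 along the path holds: along the path N8-C1 changes before C5-N9. And the bond that has to let the formyl group go? The computed path shows that along the path N8-C5 lags behind N8-C1. Concerning the number of stages: the blind forecast that the path would run in two stages does not hold: along the path the bonds change in one stage.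

Finally, look at the molecule at the product end of the stretch, where the three-membered ring and the moved formyl group are to be checked: at 99% of the stretch of the path in which the bonds change the electronic energy at B3LYP-D3(BJ)/def2-SVP in the gas phase is 47.3 kcal/mol above the minimum at the reactant end of the path, with N8-C1 at 1.44 Å (bond order 0.93), C5-N9 at 1.45 Å (0.96), N8-C5 at 2.13 Å (0.09).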